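`c1(ccc(nc1)[CH:4]=[O:1])NCc1cccc(c1)Cl.C1[N:11](/[CH:5]=[CH:9]\C)[C@H]([C:7]([OH:3])=O)CC1`

The question: what barrier does the following step have, and how long are the two bonds to H3 at the transition state: `c1(ccc(nc1)[CH:4]=[O:1])NCc1cccc(c1)Cl.C1[N:11](/[CH:5]=[CH:9]\C)[C@H]([C:7]([OH:3])=O)CC1>>c1c(ncc(NCc2cccc(Cl)c2)c1)[C@H:4]([OH:1])[C@H:9](/[CH:5]=[N+:11]1\CCC[C@H]1[C:7](=O)[O-:3])C`?

The forecaster could see the two structures, the bonds that change, the level and the medium. It could see no number of the calculation. The change drawn is an addition of a proline enamine to an aldehyde.

In the reactants C4 carries O1 as an aldehyde, C9 and C5 share a double bond, N11 sits on C5, and O3 carries H3 in the acid group at C7. In the product C4 is bonded to C9, C5-C9 and O1-C4 are single bonds, O1 carries the former H3, O3 bears a negative charge, and N11 bears a positive charge with a double bond to C5. Two bonds form, C4-C9 and O1-H3, and one breaks, H3-O3.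

The forecaster reasoned that the nucleophilic carbon C9 would attack the aldehyde carbon C4. It expected the acid to pass H3 to O1 in a cyclic arrangement. The forecaster reasoned that charge separation would be costly. The forecaster argued that this cost would be compensated inside the pair with the carboxylate close to the developing iminium. The forecaster thought that the attraction between the two partners would cancel much of the intrinsic climb. The forecaster concluded that the barrier would stay positive.

For the proton, the forecaster reasoned that a forming alkoxide oxygen would be more basic than a carboxylate. It expected O1 to pull strongly on H3 as C4-C9 formed. The forecaster pictured the proton in flight between O1 and O3. The forecaster argued that the carbon-carbon bond would be the main event and that the proton would follow. It expected H3 to sit slightly nearer O3 than O1 with the acid's oxygen-hydrogen bond stretched beyond its normal length.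

Now the calculation. The origin of coordinates and energies is a neural network potential named OrbMol v2. Counting starts at the isolated molecules, in gas-phase electronic energy. Bond orders are of Wiberg's kind, from GFN2-xTB.

The carbon skeleton comes next. The saddle point has C4-C9 of length 1.93 Å at the saddle point, and the same new bond shows a C4-C9 bond order of 0.45. In the product the calculation yields C4-C9 measuring 1.57 Å at the path's end. The enamine part of the saddle point carries a C5-C9 bond order of 1.33 in the transition state and an N11-C5 bond order of 1.43. The two carbon-oxygen bonds on the list carry an O1-C4 bond order of 1.37 and an O3-C7 bond order of 1.28.

Now the energies. Across the whole step the computation returns a reaction energy of -9.3 kcal/mol between the isolated, relaxed molecules of both sides. The height of the transition state comes out as a barrier that comes to 4.4 kcal/mol. The blind guess of 4.0 kcal/mol for the barrier ended up 0.4 kcal/mol too low. A single initial conformer stands behind the barrier.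

The proton remains. Its two bonds at the transition state have an O1-H3 bond order of 0.24 at the saddle point and an H3-O3 bond order of 0.60. On the side of O1, the product has O1-H3 measuring 0.99 Å at the product end, and the saddle point has O1-H3 of length 1.39 Å at the saddle point. The forecast of 1.27 Å for O1-H3 ended up 0.12 Å too short. On the side of O3, the reactants have H3-O3 at 0.98 Å in the path's first minimum, and the saddle point has H3-O3 at 1.07 Å in the transition state. The guess of 1.17 Å for H3-O3 ended up 0.10 Å too long. The potential imitates ωB97M-V with def2-TZVPD. The energy of the saddle point was lowered by three tenths of a kcal/mol, to match DFT on like steps. Zero-point energy is missing from the electronic energies, while a hydrogen moves in this step.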